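The reactant `COC(=O)O[C@@H](C)C(=O)N=[N+]=[N-]` carries an azide group on a carbonyl carbon. With labels it is `COC(=O)O[C@@H:8](C)[C:5](=O)[N:9]=[N+:3]=[N-:1]`. C5 is that carbonyl carbon, and it holds three neighbours: its oxygen, the azide nitrogen N9 and C8. C8 bears a methyl group, a hydrogen and the oxygen of a methyl carbonate group, and it is drawn as a stereocentre. Along the azide chain, N9 is the nitrogen joined to C5, N3 is the central nitrogen with the formal positive charge, and N1 is the terminal nitrogen with the formal negative charge.

The product end of the path holds `COC(=O)O[C@@H:8](C)[N:9]=[C:5]=O` and `[N:3]#[N:1]`. Comparing the drawings settles what has to change. C8 ends up on N9, so C8-C5 breaks and C8-N9 forms. N9-N3 breaks too, and N3 and N1 depart as a molecule of dinitrogen. C5-N9 rises to a double bond, and N3-N1 ends as a triple bond. C5 is left with two neighbours, its oxygen and N9. The methyl carbonate group stands on C8, and none of its bonds is among those that change.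

Two conventions cover all that comes next. Unless something else is named, an energy here is an electronic energy at B3LYP-D3(BJ)/def2-SVP in the gas phase, and a barrier is counted from the minimum at the reactant end of the path. Charges are IAO charges and bond orders are Wiberg bond orders in the IAO basis.

How high is the pass between these two ends? The calculation gives this step a barrier in electronic energy above the minimum at the reactant end of the path at B3LYP-D3(BJ)/def2-SVP in the gas phase that comes to 37.2 kcal/mol. Beside it stands a barrier in electronic energy above the minimum at the reactant end of the path at ωB97M-V/def2-TZVP//B3LYP-D3(BJ)/def2-SVP in the gas phase that comes to 29.7 kcal/mol.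

Where on the path does that pass lie, judged by the bonds themselves? The transition state comes at 24% of the stretch of the path in which the bonds change, and judged by how far the bond changes have come, the transition state is early.

How do the atoms around C8 and N9 stand in this part of the path? The three bonds to look at are the one that forms at N9, the one that breaks between C8 and C5, and the one that ties N9 to the departing nitrogens. At 25% of the stretch of the path in which the bonds change the electronic energy at B3LYP-D3(BJ)/def2-SVP in the gas phase is 37.1 kcal/mol above the minimum at the reactant end of the path, with C8-N9 at 2.19 Å (bond order 0.15), C8-C5 at 1.63 Å (0.72), N9-N3 at 1.80 Å (0.46).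

Do the bonds change together or one after the other? Along the path the bonds change in one stage. Within that stage, along the path C8-N9 lags behind N9-N3, and along the path N9-N3 changes before C8-C5.

What remains is the far side of the pass, on the way to the products. The atoms to watch now are C8, caught between C5 and N9, and N3, on its way out with N1. Does the energy there still stand above that of the reactant end? At 75% of the stretch of the path in which the bonds change the electronic energy at B3LYP-D3(BJ)/def2-SVP in the gas phase is 7.3 kcal/mol below the minimum at the reactant end of the path, with C8-N9 at 1.75 Å (bond order 0.69), C8-C5 at 2.02 Å (0.15), N9-N3 at 2.49 Å (0.02).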